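`[H]/N=C/[C:3](N)([OH:4])[CH3:2].O=[C:1]=[NH:5]`

I start with the drawing. C3 carries four groups: the methyl carbon C2, the hydroxyl oxygen O4 with its H4, an amino group, and the carbon of the imine group. The partner `[NH:5]=[C:1]=O` has C1 between a doubly bonded oxygen and N5, and N5 holds one hydrogen. Now the products: `[H]/N=C/[C:3](N)=[O:4]` and `[CH3:2][C:1]([NH2:5])=O`. The methyl group has passed from C3 to C1. H4 has passed from O4 to N5. So C2-C1 forms and N5-H4 forms, while C2-C3 breaks and H4-O4 breaks. C3-O4 rises to a double bond. C1-N5 drops to a single bond. At the saddle point the reacting atoms form a ring of six atoms: C1, C2, C3, O4, H4 and N5.

That settles the bonds, so I turn to the energies. The saddle point and the minima on both sides were optimised at B3LYP-D3(BJ)/def2-SVP. Every other level I use is a single point on those structures. I have three questions. How high is this saddle point? What lies between the two sides of the step? How far do these numbers differ from level to level?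

The level is B3LYP-D3(BJ)/def2-SVP in the gas phase and the energies are given in electronic energy, unless something else is named; a barrier is counted from the separated molecules. I begin with the geometry's own level. The calculation gives a barrier in electronic energy above the separated molecules at B3LYP-D3(BJ)/def2-SVP in the gas phase that comes to 51.8 kcal/mol. For the two sides of the step, I write down a -20.5 kcal/mol reaction energy in electronic energy between the separate, relaxed molecules of the two sides at B3LYP-D3(BJ)/def2-SVP in the gas phase.

Next I take B3LYP/def2-SVP. The calculation finds a barrier in electronic energy above the separated molecules at B3LYP/def2-SVP//B3LYP-D3(BJ)/def2-SVP in the gas phase that comes to 58.0 kcal/mol. Its counterpart for the two sides is a -21.8 kcal/mol reaction energy in electronic energy between the separate, relaxed molecules of the two sides at B3LYP/def2-SVP//B3LYP-D3(BJ)/def2-SVP in the gas phase. What does the dispersion term do to the barrier? At B3LYP-D3(BJ)/def2-SVP, in electronic energy, the D3(BJ) dispersion term lowers the barrier, counted from the separated molecules, by 6.2 kcal/mol.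

One level remains. The saddle point now carries a barrier in electronic energy above the separated molecules at ωB97M-V/def2-TZVP//B3LYP-D3(BJ)/def2-SVP in the gas phase that comes to 63.4 kcal/mol. The two sides of the step come to a -17.5 kcal/mol reaction energy in electronic energy between the separate, relaxed molecules of the two sides at ωB97M-V/def2-TZVP//B3LYP-D3(BJ)/def2-SVP in the gas phase. How far is that barrier from the geometry's own level? In electronic energy in the gas phase, the change from B3LYP-D3(BJ)/def2-SVP to ωB97M-V/def2-TZVP//B3LYP-D3(BJ)/def2-SVP raises the barrier, counted from the separated molecules, by 11.5 kcal/mol.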